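`C[C@@H:9]1[CH2:2][C:8](c2c(F)c(F)c(F)c(F)c2F)=[N:3]1`

Let us read this one off the drawing, and you start with the groups at the reacting atoms: a methyl group on C9, a pentafluorophenyl group on C8, nothing beyond hydrogen on C2 and nothing at all on N3. Here is the reaction with those labels: `C[C@@H:9]1[CH2:2][C:8](c2c(F)c(F)c(F)c(F)c2F)=[N:3]1>>C/[CH:9]=[N:3]\[C:8](c1c(F)c(F)c(F)c(F)c1F)=[CH2:2]`. The step drawn here, read from left to right, is a four-electron ring opening of a 1-azetine.

What does the left-hand molecule hold? You count four atoms in its ring, C2, C8, N3 and C9, joined in that order and closed by the bond from C9 to C2. C8 and N3 share the one double bond of that ring. C9 is a stereocentre: it carries the methyl group and a hydrogen, and the drawing fixes its configuration. C2 is a methylene group between C8 and C9. The aryl ring on C8 carries fluorine at all five of its free positions, including both carbons next to the point of attachment, and it stands directly on the carbon of the double bond. And the methyl group? It sits on C9, one end of C2-C9.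

Which bonds change? Four of them, all inside the four-atom ring, while the aryl ring and the methyl group keep their own bonds. C2-C9 breaks, and that is the one bond lost. C2-C8 rises to a double bond, N3-C9 rises to a double bond, and C8-N3 drops to a single bond. Where does that leave you on the right-hand side? With an open chain: a carbon-carbon double bond ending in a methylene group at C2, and a carbon-nitrogen double bond at C9, which now bears the methyl group and one hydrogen and is a stereocentre no longer. C8 keeps the aryl ring and links the two double bonds through N3.

In this class one molecule passes through the saddle point; level, geometries and harmonic frequencies: B3LYP-D3(BJ)/def2-SVP; an ideal gas, 298.15 K, 1 atm; barriers count from the reactant at its lowest located minimum. The Gibbs free energy of activation is the electronic barrier plus the changes in zero-point energy and thermal enthalpy, plus the entropy term, which is minus the temperature times the change in entropy. The barrier goes from 38.8 kcal/mol in electronic energy to 37.1 kcal/mol in free energy: by -1.7 kcal/mol. Four in five of 329 counted reactions of the class show a correction from -2.4 kcal/mol to -1.1 kcal/mol, median -1.6 kcal/mol; here it lies inside that range. What to try on a further reaction of the class: take off 1.6 kcal/mol, allow a margin of 0.8 kcal/mol; at least four cases in five stayed inside that. Here: 38.8 kcal/mol less 1.6 kcal/mol leaves 37.2 kcal/mol, against 37.1 kcal/mol computed: 0.1 kcal/mol apart, inside the margin.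

How often such an estimate holds was counted on some computed cases of the class; for further cases it may hold less often.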